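Notes to self on the cyano shift that closes an aziridine. What the forecaster could see: the two drawn structures, the list of bonds that change, and the question asked. What stayed hidden from it: every number of the calculation.

The reactant is `C/C(N)=C(/N)CNC#N`, with labels `C/[C:3](N)=[C:7](/N)C[NH:6][C:9]#N`. The product is `C[C@](N)(C#N)[C@@]1(N)CN1`, with labels `C[C@:3](N)([C:9]#N)[C@@:7]1(N)C[NH:6]1`. Reading the drawings: C9 is the carbon of the cyano group and it sits on N6. N6 is joined through a methylene group to C7, and C7 is doubly bonded to C3. Both alkene carbons carry an amino group, and C3 carries a methyl group as well. In the product the cyano group stands on C3, and N6, C7 and the methylene carbon make a three-membered ring. So C3-C9 forms, N6-C7 forms and N6-C9 breaks, while C7-C3 drops to a single bond.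

Now the forecast. The forecaster reasoned that C3 could push electron density toward C9 as N6-C9 stretched. It thought that the amino group on C7 would let C7 accept the lone pair developing on N6. The forecaster argued that the step would destroy the conjugation of the alkene with its amino groups and would build a small ring, so the product should lie above the reactant. It pictured a cyclic array that would be geometrically awkward, and from that it expected a high barrier. The forecaster concluded that a climb of this kind should have a transition state close to the product, with N6-C9 expected to be stretched and N6-C7 expected to be on its way to a bond.

On to the calculation, geometry before energy. At the saddle point the reacting atoms C3, C7, N6 and C9 form a ring of four atoms. For the breaking bond the starting value is an N6-C9 distance of 1.34 Å at the reactant end of the path. The optimised saddle point has an N6-C9 distance of 1.77 Å at the transition state. For this bond, the forecast of 1.85 Å for N6-C9 is 0.08 Å longer than the calculated value and counts as a hit. The ring-closing contact comes next, and the computed structure shows an N6-C7 distance of 1.97 Å. The forecast of 1.95 Å for N6-C7 is 0.02 Å shorter than the calculated value and counts as a hit. For reference, the finished ring bond has an N6-C7 distance of 1.47 Å at the product end of the path.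

How far have the bonds come? A convention to note here: by bond order is meant the Wiberg bond order in the IAO basis, by charge the IAO charge, at B3LYP-D3(BJ)/def2-SVP. Bond by bond, C3-C9 stands at 90% of its change in bond order at the transition state, and N6-C9 stands at 58% of its change in bond order. For the ring closure, N6-C7 stands at 37% of its change in bond order. Over the set, on average the three forming and breaking bonds stand at 61% of their change in bond order. On where the saddle point sits, the blind forecast that the transition state would be late holds: this is a late transition state.

Also worth keeping: the path runs in two stages through a single transition state, with no minimum between them.

Last, the energies. The convention: unless something else is named, an energy here is an electronic energy at ωB97M-V/def2-TZVP on geometries from B3LYP-D3(BJ)/def2-SVP in the gas phase, and a barrier is counted from the minimum at the reactant end of the path. The two ends of the path are separated by a reaction energy in electronic energy between the minima at the two ends of the path at ωB97M-V/def2-TZVP//B3LYP-D3(BJ)/def2-SVP in the gas phase that comes to 5.9 kcal/mol. Across the three functionals, the barrier in electronic energy above the minimum at the reactant end of the path in the gas phase, always with the saddle point and the minima on both sides as optimised at B3LYP-D3(BJ)/def2-SVP, comes to 57.4 kcal/mol at B3LYP-D3(BJ)/def2-SVP, 61.2 kcal/mol at M06-2X/def2-TZVP and 57.3 kcal/mol at ωB97M-V/def2-TZVP. Regarding the height of the climb, the blind forecast of 45.0 kcal/mol for the barrier in electronic energy above the minimum at the reactant end of the path at ωB97M-V/def2-TZVP//B3LYP-D3(BJ)/def2-SVP in the gas phase lies 12.3 kcal/mol under the calculated value.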